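Methoxymethyl member: `COC[CH2:8][OH:5].COC[C:2](C)=[O:9]>>COC[CH:8]=[O:5].COC[C@@H:2](C)[OH:9]`. Difluoromethyl member: `FC(F)[CH2:8][OH:5].COC[C:2](C)=[O:9]>>FC(F)[CH:8]=[O:5].COC[C@H:2](C)[OH:9]`. One class holds both reactions shown: taken from left to right as drawn, either one is an uncatalysed transfer of two hydrogens from an alcohol to a carbonyl group.

The single change: the group on C8 is methoxymethyl in the methoxymethyl member and difluoromethyl in the difluoromethyl member. Left-hand side of each: a primary alcohol, with H8 and the hydroxyl oxygen O5 on C8 and H5 on O5, beside a ketone, the same molecule in both members, whose carbonyl carbon C2 carries O9, a methyl group and a methoxymethyl group. Right-hand side of each: an aldehyde with C8 as its carbonyl carbon and O5 as its carbonyl oxygen, beside a secondary alcohol in which C2 carries the former H8 and O9 carries the former H5. Both reactions have the same bond changes. H8-C2 forms and H5-O9 forms. H8-C8 breaks and O5-H5 breaks. C8-O5 rises to a double bond and C2-O9 drops to a single bond. The varied group is attached directly to C8, so it sits on an atom whose bonds change, and that holds on both sides: on the alcohol carbon at the left, on the aldehyde carbon at the right. It stands two bonds from O5 and from H8 on the left, and it has no bond to C2 or O9 on either side.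

Reaction energies are ranked with their signs, the more negative being the lower, and not ranked at 1.0 kcal/mol or less apart; for both members the reaction energy is taken between the separate, relaxed molecules of the two sides, right-hand side less left-hand side; the four reaction energies are electronic energies, computed for the gas phase; the four numbers rest on the structures optimised at B3LYP-D3(BJ)/def2-SVP.

At B3LYP-D3(BJ)/def2-SVP the reaction energy of the methoxymethyl member is 4.5 kcal/mol and that of the difluoromethyl member 8.9 kcal/mol: a difference of 4.4 kcal/mol, and the methoxymethyl member lies lower.

For the reaction energy at B3LYP-D3(BJ)/def2-TZVP the calculation returns 4.9 kcal/mol for the methoxymethyl member and 9.0 kcal/mol for the difluoromethyl member; the two differ by 4.1 kcal/mol, with the methoxymethyl member the lower.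

The difference, the difluoromethyl member's reaction energy less the methoxymethyl member's, is itself a reaction energy: that of a formal exchange, the difluoromethyl member's reaction run forwards and the methoxymethyl member's run backwards.

On going from B3LYP-D3(BJ)/def2-SVP to B3LYP-D3(BJ)/def2-TZVP the reaction energy of the methoxymethyl member shifts by +0.4 kcal/mol, the one of the difluoromethyl member by +0.1 kcal/mol; the difference was +4.4 kcal/mol and becomes +4.1 kcal/mol: a change of 0.3 kcal/mol.

The count for this class covers 249 pairs built from 225 reactions: this change of level shifts a reaction energy by 1.0 kcal/mol and the difference within a pair by 0.4 kcal/mol, median sizes; in eight pairs out of ten the difference changes by at most 0.8 kcal/mol; a lower member can be named at B3LYP-D3(BJ)/def2-SVP in 157 pairs: at B3LYP-D3(BJ)/def2-TZVP the same member is lower in 146, the other in none, and the call is too close in 11; this pair was itself counted.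

On a further pair from this class, the difference at B3LYP-D3(BJ)/def2-TZVP can be put equal to the one at B3LYP-D3(BJ)/def2-SVP, a rule that is off by 0.8 kcal/mol or less eight times out of ten; in 146 of the 157 ranked pairs the lower member stays the same; for a single reaction energy the median shift is 1.0 kcal/mol, two times the difference's 0.4 kcal/mol or more; the counts compare one setting with the other and give no verdict on either level.

This pair: a change of 0.3 kcal/mol in the difference, within the 0.8 kcal/mol that covers eight pairs in ten; at B3LYP-D3(BJ)/def2-SVP as at B3LYP-D3(BJ)/def2-TZVP, the lower reaction energy belongs to the methoxymethyl member.

How often such an estimate holds was counted on some computed cases of the class; for further cases it may hold less often.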